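`CC(C)/[CH:5]=[S+:2]/[O-:4].C[C:6](C)=[CH:3]C=O>>CC(C)[C@@H:5]1[S:2][O:4][C:6](C)(C)[C@H:3]1C=O`

`CC(C)/[CH:5]=[S+:2]/[O-:4].C[C:6](C)=[CH:3]OC(F)(F)F>>CC(C)[C@H:5]1[S:2][O:4][C:6](C)(C)[C@@H:3]1OC(F)(F)F`

One class holds both reactions shown: taken from left to right as drawn, either one is a 1,3-dipolar cycloaddition of a sulfine (a thiocarbonyl oxide) to an alkene.

Same in both reactions: the sulfine on the left-hand side. C5 is double-bonded to S2 and carries an isopropyl group and one hydrogen; S2 has the formal plus charge, and O4, singly bonded to S2, has the formal minus charge. Its partner on the left-hand side is an alkene with a C3-C6 double bond. C6 carries two methyl groups, C3 one hydrogen and the group that tells the members apart.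

Right-hand side, for both members: one neutral molecule with a ring of five atoms, running C5, S2, O4, C6, C3 and back to C5. Two bonds are there that the left-hand side lacks: C5-C3 and O4-C6. C5-S2 drops to a single bond and C3-C6 drops to a single bond, so both double bonds of the left-hand side are gone, and the formal charges on S2 and O4 with them.

Now the one change. The formyl member has a formyl group on C3, joined through its carbon; the trifluoromethoxy member has a trifluoromethoxy group on C3, joined through its oxygen. C3 is one of the atoms whose bonds change, so the group sits directly on such an atom. On the left-hand side that is the alkene carbon; on the right-hand side the group stands on the same C3, as a substituent on the ring between C5 and C6.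

Either member's reaction energy is a difference between the separate, relaxed molecules of the two sides: right-hand side less left-hand side; the structures of reactants and products were optimised once, in the gas phase, and both media use them; lower means further towards the negative; at 1.0 kcal/mol or less apart, two reaction energies are too close to call; only the medium changes; the reaction energies stay electronic and at B3LYP-D3(BJ)/def2-SVP.

In the gas phase the formyl member shows a reaction energy of -41.7 kcal/mol, the trifluoromethoxy member one of -46.6 kcal/mol, so that the trifluoromethoxy member lies 4.9 kcal/mol lower.

For the reaction energy in a conductor-like polarizable continuum model of toluene the calculation returns -39.9 kcal/mol for the formyl member and -44.6 kcal/mol for the trifluoromethoxy member, so that the trifluoromethoxy member lies 4.7 kcal/mol lower.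

The difference, the trifluoromethoxy member's reaction energy less the formyl member's, is what a formal exchange would cost or give: the trifluoromethoxy member's reaction forwards together with the formyl member's backwards.

The shifts from the gas phase to the conductor-like model of toluene are +1.8 kcal/mol (the formyl member) and +2.0 kcal/mol (the trifluoromethoxy member); that takes the difference from -4.9 kcal/mol to -4.7 kcal/mol: a change of 0.2 kcal/mol.

In this class, where 480 pairs of 376 reactions are counted, this change of medium shifts a reaction energy by 1.8 kcal/mol and the difference within a pair by 0.3 kcal/mol, median sizes; in eight pairs out of ten the difference changes by at most 0.5 kcal/mol; 374 pairs can be ranked in the gas phase, and in the conductor-like model of toluene the ranking is unchanged in 364, reversed in none and lost, as too close, in 10; that count includes this pair.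

In the case of one more pair from this class, take the difference in the conductor-like model of toluene to be its value in the gas phase: within 0.5 kcal/mol of that value eight times out of ten; the ranking is kept in 364 of 374 ranked pairs; one reaction energy alone shifts by 1.8 kcal/mol in the median, at least double the 0.3 kcal/mol of a difference; agreement between the two settings is counted; the accuracy of the continuum model is a separate matter.

This pair's own difference changes by 0.2 kcal/mol between the two settings, within the rule's 0.5 kcal/mol; in the gas phase as in the conductor-like model of toluene, the lower reaction energy belongs to the trifluoromethoxy member.

How often such an estimate holds was counted on some computed cases of the class; for further cases it may hold less often.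

A basis as small as def2-SVP describes oxidised sulfur poorly. On the same geometries the more reliable ωB97M-V/def2-TZVP gives gas-phase reaction energies of -35.7 kcal/mol for the formyl member and -37.9 kcal/mol for the trifluoromethoxy member.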